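`OC[C@@H:4]1[O:6][CH2:1]1`

I start with what both reactions share. Each begins as a three-membered ring made of C1, C4 and O6. Each carries H4 on C4. In each, C4-H4 breaks, C1-H4 forms and C4-C1 breaks, all in the same step. What remains is an open chain: C1 is now a methyl group on O6, and C4 is drawn with a negative formal charge next to a positively charged O6.

Now the one change. I write the hydroxymethyl member as `OC[C@@H:4]1[O:6][CH2:1]1>>OC[C-:4]=[O+:6][CH3:1]`. I write the methyl member as `C[C@@H:4]1[O:6][CH2:1]1>>C[C-:4]=[O+:6][CH3:1]`. The varied group stands on C4 itself. That atom gives up two bonds here. One hydrogen of the methyl group is exchanged for a hydroxyl group, and that oxygen is one carbon away from C4.

What do I want to know? How high is the barrier for each member? Does the extra oxygen shift it, and in which direction? Where does the step end in energy?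

I need a convention before any energy: unless something else is named, an energy here is an electronic energy at ωB97M-V/def2-TZVP on geometries from B3LYP-D3(BJ)/def2-SVP in the gas phase, and a barrier is counted from the minimum at the reactant end of the path. With that fixed, the calculation finds that from the methyl member to the hydroxymethyl member the barrier in electronic energy above the minimum at the reactant end of the path at ωB97M-V/def2-TZVP//B3LYP-D3(BJ)/def2-SVP in the gas phase goes down by 1.1 kcal/mol, from 76.6 kcal/mol to 75.5 kcal/mol.

Next I look at the two saddle points. Three of the four named atoms form a ring there, and a bond that changes lies outside it. I fix the yardstick: bond orders are Wiberg bond orders in the IAO basis, at B3LYP-D3(BJ)/def2-SVP. The group stands on C4. I ask about C4-H4, then C4-C1, then C1-H4. How far has each come in each member? On all of these, the two members are about the same in the mean share of their change in bond order that the three forming and breaking bonds have made, the share of its change in bond order that C1-H4 has made, the share of its change in bond order that C4-H4 has made, the share of its change in bond order that C4-C1 has made and the synchronicity, all at the transition state. On where the saddle point lies along the path, the transition state is central in both members.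

Now the end of the step. For the products, the reaction energy in electronic energy between the minima at the two ends of the path at ωB97M-V/def2-TZVP//B3LYP-D3(BJ)/def2-SVP in the gas phase for the hydroxymethyl member, 48.8 kcal/mol, is higher than that for the methyl member, 44.6 kcal/mol.

One check is left, the barrier at the level of the geometries. The hydroxymethyl member has a barrier of 77.4 kcal/mol in electronic energy above the minimum at the reactant end of the path at B3LYP-D3(BJ)/def2-SVP in the gas phase for the hydroxymethyl member. The methyl member has a barrier of 78.5 kcal/mol in electronic energy above the minimum at the reactant end of the path at B3LYP-D3(BJ)/def2-SVP in the gas phase for the methyl member.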